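`CSc1ccc([N:2]=[N+:4]=[N-:3])cc1.N#C[C:7](C#N)=[CH2:6]`

Which bonds have to be made, and which broken, at N2, N3, C6 and C7 in `CSc1ccc([N:2]=[N+:4]=[N-:3])cc1.N#C[C:7](C#N)=[CH2:6]>>CSc1ccc([N:2]2[N:4]=[N:3][CH2:6][C:7]2(C#N)C#N)cc1`?

As drawn, from left to right, this step is a 1,3-dipolar cycloaddition of an azide to an alkene.

Two bonds form, N2-C7 and N3-C6. No pair of atoms bonded on the left side is parted on the right. N2-N4 drops to a single bond, and C7-C6 drops to a single bond.

What are the two molecules on the left? The azide `CSc1ccc([N:2]=[N+:4]=[N-:3])cc1` holds an open chain of three nitrogens, N2, N4 and N3, with N2 attached to a benzene ring. As drawn, N4 carries a formal positive charge and N3 a formal negative charge. The benzene ring bears a methylthio group para to N2. The alkene `[CH2:6]=[C:7](C#N)C#N` has its double bond between C7 and C6. C6 is a methylene end with two hydrogens, and C7 bears two cyano groups and no hydrogen.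

Which end of one molecule is joined to which end of the other? The nitrogen that bears the benzene ring is joined to the carbon that bears the cyano groups, and the unsubstituted nitrogen end is joined to the methylene end.

What stands on the right? The product `CSc1ccc([N:2]2[N:4]=[N:3][CH2:6][C:7]2(C#N)C#N)cc1` is one molecule with a new ring of five atoms. From N2 the ring runs through N4, N3, C6 and C7 and back to N2. Its one double bond lies between N4 and N3, and the drawing has no formal charges. N2 has three single bonds, to the benzene ring, N4 and C7. C6 is now a ring methylene between N3 and C7.

By reaction energy is meant the difference between the separate, relaxed molecules of the two sides; one set of geometries, optimised at B3LYP-D3(BJ)/def2-SVP, serves both levels; electronic energies in the gas phase are used throughout.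

For this step the calculation gives a reaction energy of -16.5 kcal/mol at B3LYP-D3(BJ)/def2-SVP and of -20.5 kcal/mol at ωB97M-V/def2-TZVP; that is a shift of -4.0 kcal/mol.

Over 636 counted steps of this class, the shift has its median at -2.8 kcal/mol; -3.9 kcal/mol to -1.6 kcal/mol holds eight of ten; this step is among those counted and lies under that span.

Given a further step of the class, take 2.8 kcal/mol off its reaction energy at B3LYP-D3(BJ)/def2-SVP to estimate the one at ωB97M-V/def2-TZVP, allowing 1.2 kcal/mol, that span's farthest reach from its median; the margin is on the shift between the two levels alone, not on how accurate either level is.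

This step by the rule: -16.5 kcal/mol less 2.8 kcal/mol comes to -19.3 kcal/mol; the calculation at ωB97M-V/def2-TZVP has -20.5 kcal/mol; the two values lie 1.2 kcal/mol apart, inside the margin; since the margin is the span's longer side, a step beyond the end nearer the median can still lie inside it.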